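In `C[C:1]#[CH:2].COc1ccc([S:8][OH:6])cc1>>COc1ccc([S@@:8]([C:1](C)=[CH2:2])=[O:6])cc1`, the bonds to make are C2-H6 and C1-S8, and the bond to break is O6-H6. The step drawn here, read from left to right, is a syn addition of a sulfenic acid to an alkyne over five centres, giving the vinyl sulfoxide. The alkyne `[CH:2]#[C:1]C` is propyne: C1 carries the methyl group, C2 carries one hydrogen, and a triple bond joins the two carbons. The sulfenic acid `COc1ccc([S:8][OH:6])cc1` is built on a benzene ring with a methoxy group on one ring carbon and S8 on the ring carbon para to it; S8 holds O6, and O6 holds H6. On the product side stands `[CH2:2]=[C:1](C)[S@@:8](=[O:6])c1ccc(OC)cc1`. H6 passes from O6 to C2, the terminal carbon of the alkyne, and C2 ends as a methylene end with two hydrogens. Sulfur goes to the other alkyne carbon, C1, the one with the methyl group. C1 has three partners on the product side: the methyl group, C2 and S8. The link between C1 and C2 is drawn double there. S8 also has three partners, the aryl ring, C1 and O6, and its link to O6, single in the acid, is drawn double. O6 has sulfur as its one partner. The sulfur of the product is drawn as a stereocentre of one defined hand. Electronic energies in the gas phase are used throughout; the geometries come from B3LYP-D3(BJ)/def2-SVP and stay the same at both levels; reaction energies are differences between the separate, relaxed molecules of the two sides. This step's reaction energy is -25.8 kcal/mol at B3LYP-D3(BJ)/def2-SVP and -32.0 kcal/mol at B3LYP-D3(BJ)/def2-TZVP: the reaction energy shifts by -6.2 kcal/mol. Over 289 counted steps of this class, the same change of level shifts the reaction energy by -5.9 kcal/mol in the median, by -6.6 kcal/mol to -4.5 kcal/mol in eight of ten; among those counted, this step lies inside that span. For a further step of this class, the class's rule gives that step's reaction energy at B3LYP-D3(BJ)/def2-TZVP as the one at B3LYP-D3(BJ)/def2-SVP less 5.9 kcal/mol, give or take 1.4 kcal/mol, as far as that span reaches from the median; that margin is on the change of level alone. Worked on this step, -25.8 kcal/mol less 5.9 kcal/mol makes -31.7 kcal/mol, where B3LYP-D3(BJ)/def2-TZVP gives -32.0 kcal/mol; the difference, 0.3 kcal/mol, is inside the margin.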